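Which groups sit on the reacting atoms? The 3-furyl member shows the pattern, drawn as `C[C:9](C)=[C:7]=O.C[C:6]#[C:3]c1ccoc1>>C[C:9]1(C)[C:7](=O)[C:3](c2ccoc2)=[C:6]1C`. In the ketene `C[C:9](C)=[C:7]=O`, C9 bears two methyl groups and C7 bears the oxygen. In the alkyne `C[C:6]#[C:3]c1ccoc1`, C6 bears a methyl group and C3 bears the 3-furyl ring.

What has to change in the bonds? Two bonds form, C9-C6 and C7-C3. C9-C7 drops to a single bond. C3-C6 is drawn triple in the alkyne and double in the product. The product `CC1=C(c2ccoc2)C(=O)C1(C)C` holds a ring of four carbons, with the carbonyl group in the ring and the two methyl groups on the carbon beside it.

What differs from member to member? Only the group on C3 changes, and it sits directly on a reacting atom. The ketene, the methyl group on C6 and the bonds that change are common to all five members. The two furyl members form one pair, each joining a five-membered ring to C3 through a ring carbon. In the 2-furyl alkyne `C[C:6]#[C:3]c1ccco1` that ring carbon is bonded to the ring oxygen. In the 3-furyl alkyne one ring carbon stands between them. The cyano alkyne `C[C:6]#[C:3]C#N` and the difluoromethyl alkyne `C[C:6]#[C:3]C(F)F` form a second pair, with C3 joined to a carbon outside any ring. That carbon is triple-bonded to nitrogen in the cyano group, and it bears two fluorine atoms and a hydrogen in the difluoromethyl group. The bromo alkyne `C[C:6]#[C:3]Br` stands alone, with one bromine atom on C3.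

What should these groups do to the barrier? The forecaster reasoned that C7 of the ketene would act as the electrophilic site. It reasoned that the barrier would depend on how well the alkyne could push electron density toward C7. The forecaster expected that the 2-furyl member would have the lowest barrier, because its ring oxygen would feed density into the triple bond. The forecaster judged that the 3-furyl member would be second, because donation from its oxygen would be weaker. Bromine would be intermediate, with an inductive pull and with lone pairs that would conjugate with the triple bond. The difluoromethyl group should raise the barrier further, because it would withdraw inductively with no conjugation to compensate. The forecaster expected that the cyano member would have the highest barrier, because its group would withdraw both inductively and through conjugation with the triple bond.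

How high are the barriers? The level is ωB97M-V/def2-TZVP//B3LYP-D3(BJ)/def2-SVP in the gas phase and the energies are given in electronic energy, unless something else is named; a barrier is counted from the complex of the two partners. The blind forecast that the barriers would rise in the order the 2-furyl member, the 3-furyl member, the bromo member, the difluoromethyl member and the cyano member holds as far as the calculation tells them apart: in rising order of the barrier in electronic energy above the complex of the two partners at ωB97M-V/def2-TZVP//B3LYP-D3(BJ)/def2-SVP in the gas phase: the difluoromethyl member, 28.5 kcal/mol, and the 3-furyl member, 28.9 kcal/mol, and the bromo member, 29.0 kcal/mol, and the 2-furyl member, 29.3 kcal/mol, about the same; the cyano member, 35.5 kcal/mol. These five members show a range of 7.0 kcal/mol between the lowest and the highest value of the barrier in electronic energy above the complex of the two partners at ωB97M-V/def2-TZVP//B3LYP-D3(BJ)/def2-SVP in the gas phase in the series.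

Does the energy of the whole step go along with the barrier? The computed path of the first furyl alkyne ends with a reaction energy for the 3-furyl member of -42.4 kcal/mol in electronic energy between the minima at the two ends of the path at ωB97M-V/def2-TZVP//B3LYP-D3(BJ)/def2-SVP in the gas phase. Next to that stands a reaction energy for the 2-furyl member of -43.6 kcal/mol in electronic energy between the minima at the two ends of the path at ωB97M-V/def2-TZVP//B3LYP-D3(BJ)/def2-SVP in the gas phase. The cyano group brings a reaction energy for the cyano member of -41.2 kcal/mol in electronic energy between the minima at the two ends of the path at ωB97M-V/def2-TZVP//B3LYP-D3(BJ)/def2-SVP in the gas phase. The difluoromethyl group comes with a reaction energy for the difluoromethyl member of -42.9 kcal/mol in electronic energy between the minima at the two ends of the path at ωB97M-V/def2-TZVP//B3LYP-D3(BJ)/def2-SVP in the gas phase. Bromine on C3 gives a reaction energy for the bromo member of -48.6 kcal/mol in electronic energy between the minima at the two ends of the path at ωB97M-V/def2-TZVP//B3LYP-D3(BJ)/def2-SVP in the gas phase.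

How far have the new bonds come at the saddle point? Bonds and charges at that point come next: the charges are IAO charges and the bond orders are of Wiberg's kind, in the IAO basis, at B3LYP-D3(BJ)/def2-SVP. The transition state is early in all five members. For the bond between the two methyl-bearing carbons, in rising order of the length of C9-C6 at the transition state: the cyano member, 2.72 Å; the 3-furyl member, 2.76 Å; the 2-furyl member, 2.80 Å; the difluoromethyl member, 2.90 Å, and the bromo member, 2.92 Å, about the same. The other new bond appears as C7-C3 measuring 1.71 Å at the transition state of the 3-furyl member, C7-C3 measuring 1.74 Å at the transition state of the 2-furyl member and C7-C3 measuring 1.76 Å at the transition state of the cyano member. The remaining two are C7-C3 measuring 1.76 Å at the transition state of the difluoromethyl member and C7-C3 measuring 1.83 Å at the transition state of the bromo member. Take the cyano group: at the transition state of the cyano member, C9-C6 is less advanced than C7-C3. With bromine on the alkyne, C7-C3 is further along than C9-C6 at the transition state of the bromo member.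

Where does the charge sit on the two alkyne carbons? On the carbon that carries the varied group, in rising order of the charge on C3 at the transition state: the bromo member, -0.15 e; the cyano member, -0.08 e, and the difluoromethyl member, -0.07 e, about the same; the 2-furyl member, -0.03 e, and the 3-furyl member, -0.01 e, about the same. Its neighbour across the old triple bond appears as C6 with a charge of 0.08 e at the transition state of the 3-furyl member, C6 with a charge of 0.09 e at the transition state of the 2-furyl member and C6 with a charge of 0.13 e at the transition state of the cyano member. The two others show C6 with a charge of 0.11 e at the transition state of the difluoromethyl member and C6 with a charge of 0.06 e at the transition state of the bromo member.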